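`CC(C)(C)C1([S@@H+:9][SiH2-:6])CC1>>CC(C)(C)C1([S:9][SiH3:6])CC1`

`Fc1cccc(C2([S@@H+:9][SiH2-:6])CC2)c1>>Fc1cccc(C2([S:9][SiH3:6])CC2)c1`

As drawn, from left to right, either reaction is a shift of a hydrogen from sulfur to silicon in the Lewis adduct of a silylene with a single thiol molecule, the second half of the insertion into the S-H bond, computed in the gas phase.

The single change between the two structures is the group on the cyclopropane ring: the tert-butyl member carries a tert-butyl group there, the 3-fluorophenyl member a benzene ring with fluorine meta to the point of attachment. Everything else in the drawings is shared. Each reactant has a three-membered carbon ring. One carbon of that ring bears both the changed group and a sulfur atom. In both members that sulfur is S9. It is bonded to the ring carbon, to silicon Si6 and to hydrogen H9, and it has a formal positive charge. Si6 bears two other hydrogens and a formal negative charge. H9 leaves S9 and ends up on Si6: Si6-H9 forms and S9-H9 breaks, in the same step. The changed group stands on none of these reacting atoms. It is attached to the carbon next to S9, and that carbon keeps all its bonds as drawn. The fluorine of the 3-fluorophenyl member sits out on the aryl ring. S9 and Si6 stay joined from one side of the arrow to the other. The products are neutral silyl sulfides: S9 has two bonds, to the ring carbon and to Si6, and Si6 carries three hydrogens, the former H9 among them.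

Every barrier below is computed at B3LYP-D3(BJ)/def2-SVP in the gas phase; each structure is optimised at B3LYP-D3(BJ)/def2-SVP, and the harmonic frequencies are computed on it at the same level; for either member a barrier is the height above the reactant at its lowest located minimum; two barriers that lie 1.0 kcal/mol or less apart count as too close to call; to get the zero-point-corrected energy, the harmonic vibrations' zero-point energy is added to the electronic energy.

The tert-butyl member comes to a barrier of 17.5 kcal/mol in electronic energy, the 3-fluorophenyl member to one of 15.2 kcal/mol: the 3-fluorophenyl member has the lower barrier, by 2.3 kcal/mol.

In the zero-point-corrected energy one finds a barrier of 15.2 kcal/mol for the tert-butyl member and of 12.9 kcal/mol for the 3-fluorophenyl member: the 3-fluorophenyl member has the lower barrier, by 2.3 kcal/mol.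

The barriers move by -2.3 kcal/mol for the tert-butyl member and by -2.3 kcal/mol for the 3-fluorophenyl member between electronic energy and the zero-point-corrected energy: taken as the 3-fluorophenyl member's barrier less the tert-butyl member's, the gap is -2.3 kcal/mol before the change and after, the same to the tenth.

With 123 pairs of 117 reactions of this class counted, a gap moves by 0.1 kcal/mol in the median where a barrier moves by 2.3 kcal/mol (sizes alone), and by 0.2 kcal/mol or less in eight pairs of ten; 50 of the pairs have a gap that is called in electronic energy: in the zero-point-corrected energy the order is kept in 49 of these, turned round in none and too close to call in 1; this pair is among those counted.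

If a further pair of this class is in question, the gap in the zero-point-corrected energy is estimated as the gap in electronic energy, plus or minus 0.2 kcal/mol in eight cases of ten; a single barrier is another matter: its median move, 2.3 kcal/mol, is at least twice the gap's, 0.1 kcal/mol; none of these numbers says how accurate the harmonic treatment is.

Worked on this pair: a move of 0.0 kcal/mol, within the allowance of 0.2 kcal/mol; the 3-fluorophenyl member has the lower barrier in electronic energy and in the zero-point-corrected energy alike: the order holds.

How often such an estimate holds was counted on some computed cases of the class; for further cases it may hold less often.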